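Notes to self on the exchange between `CC=O` and `C=C(C)N`, giving `C=C(C)C(C)=O` and `N`; the labelled version is `C[CH:3]=O.C=[C:2](C)[NH2:1]>>C=[C:2](C)[C:3](C)=O.[NH3:1]`.

On seeing the structures, the forecaster thought of a four-centre exchange with nothing around it that could stabilise charge, and it reasoned that a step of this kind should have a very high barrier. The forecaster argued that the bond from the vinylic carbon to nitrogen should be costly to break, because enamine conjugation was thought to strengthen it. It reasoned that the aldehyde hydrogen should be comparatively easy to give up, and that the nitrogen lone pair could accept it, which would help the barrier somewhat. The forecaster also thought that the methyl group and the double bond next to the leaving nitrogen could support some cationic character there.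

On geometry, the forecaster pictured the nitrogen as leaving substantially at the saddle point, so the carbon-nitrogen bond should be strongly stretched against its reactant value. The hydrogen was expected to lie between the acyl carbon and the nitrogen. The forecaster reasoned that a nitrogen turning ammonia-like would pull the hydrogen fairly far over, but that the new bond to hydrogen should remain clearly stretched against the value in ammonia.

On position, the forecaster assumed that the two sides would lie close in energy, since the product enone would gain conjugation while the enamine conjugation would be lost. It concluded that the transition state should be central.

What I can read off the drawing myself, for bookkeeping. H3 sits on the carbonyl carbon C3 of the aldehyde. N1 is the amino nitrogen on C2, and C2 also carries a methyl group and the terminal methylene. C2-C3 forms and N1-H3 forms. C3-H3 breaks and C2-N1 breaks. The reacting atoms C2, C3, H3 and N1 make a ring of four atoms at the transition state.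

The energies are electronic energies at B3LYP-D3/TZVP in the gas phase, each side as the set optimised it, each molecule on its own: the energies and the saddle point come from the RGD1 data set, which assigned the saddle point to this reaction with a trained classifier and reports no path followed from it at a DFT level. Ours are the bond orders (Wiberg, IAO basis) and the IAO charges, at B3LYP-D3(BJ)/def2-SVP on the set's geometries.

Geometry comes up front, one bond per line. For the hydrogen's new partner the optimised structure has N1-H3 at 1.05 Å at the transition state. The forecast of 1.35 Å for N1-H3 is 0.30 Å longer than the calculated value. The hydrogen's old bond is found as C3-H3 at 2.09 Å. The bond to the leaving nitrogen appears as C2-N1 at 1.51 Å. Regarding that carbon-nitrogen distance, the forecast of 1.95 Å for C2-N1 is 0.44 Å longer than the calculated value. The remaining contact is C2-C3 at 2.34 Å.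

Bond orders next, to see how the four bonds share the change. On the hydrogen pair: C3-H3 has made 89% of its change in bond order, and N1-H3 has made 78% of its change in bond order. On the pair at C2: C2-C3 has made 26% of its change in bond order, and C2-N1 has made 22% of its change in bond order. Worth writing down side by side: the bond order of C2-N1 at the transition state, 0.89, is larger than that of C3-H3, 0.10. Between the two pairs, N1-H3 is further along than C2-N1 at the transition state, and at the transition state, C3-H3 is further along than C2-C3. The spread is summarised by a synchronicity of 0.63 at the transition state. Averaging over the ring, the four forming and breaking bonds have made 54% of their change in bond order on average at the transition state. As to where the saddle point sits, the blind forecast that the transition state would be central holds: the transition state is central.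

Energies to finish. Between the two sides the calculation gives a reaction energy that comes to -8.0 kcal/mol. At this level, with each molecule on its own, the reaction is more downhill than the forecaster's guess of two sides close in energy. For the back reaction there is a 79.7 kcal/mol reverse barrier above the separate products. In the forward direction the computed result is a barrier above the separate reactants that comes to 71.7 kcal/mol. The blind forecast of 85.0 kcal/mol for the barrier lies 13.3 kcal/mol over the calculated value.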